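`CC(=O)c1ccc(N=[C:3]=[N:1]C)cc1.[O:2]=[CH:7][OH:8]`

The bonds to be made and broken carry the labels N1-H8, C3-O2 and O8-H8 in `CC(=O)c1ccc(N=[C:3]=[N:1]C)cc1.[O:2]=[CH:7][OH:8]>>CC(=O)c1ccc(/N=[C:3](/[NH:1]C)[O:2][CH:7]=[O:8])cc1`. As drawn, from left to right, this step is an addition of a carboxylic acid to a carbodiimide over a ring of six, giving the O-acylisourea.

What stands on the left? One molecule is `C[N:1]=[C:3]=Nc1ccc(C(C)=O)cc1`, a carbodiimide with C3 as its central carbon. N1 carries a methyl group, and the other nitrogen carries a benzene ring with an acetyl group para to it. The second molecule is formic acid, `[O:2]=[CH:7][OH:8]`. H8 is the hydrogen of its hydroxyl group, bound to O8, and O2 is its carbonyl oxygen, drawn double to C7.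

What stands on the right? One molecule, `CN/C(=N/c1ccc(C(C)=O)cc1)OC=O`, holds all the atoms of both.

Which bonds are new on that side, and which are gone? C3-O2 forms and joins the carbodiimide carbon to the acid. N1-H8 forms as well, on the nitrogen that bears the methyl group. O8-H8 breaks.

Which drawn bonds change their order? N1-C3 drops to a single bond. O2-C7 drops to a single bond too. C7-O8 rises to a double bond.

What sits at the reacting atoms on the right? O2 is a bridging oxygen between C3 and C7, and O8 is the carbonyl oxygen of a formyl group. The carbon-nitrogen double bond at C3 is drawn with N1 trans to the benzene ring, which places O2 on the side of the ring.

A single level serves throughout, B3LYP-D3(BJ)/def2-SVP in the gas phase, for geometries and harmonic frequencies too; the two reaction energies told here are taken between the separate, relaxed molecules of the two sides, as the product side's energy less the reactant side's; throughout this class two molecules become one; each species counts as an ideal gas at 1 atm, 298.15 K; what is called the entropy term is minus the temperature times the change of entropy: plus where entropy is lost, minus where it is gained. The electronic reaction energy of this step, -20.7 kcal/mol, becomes -5.5 kcal/mol in free energy: the correction amounts to +15.2 kcal/mol. +13.1 kcal/mol is the entropy term by itself: two freely moving molecules have become one, which trades translation and rotation for vibration; zero-point energy and thermal enthalpy make up the other +2.1 kcal/mol of the correction. Over all 30,148 computed steps in which two molecules become one, whatever their class, none larger than 28 non-hydrogen atoms, the corrections have their median at +18.1 kcal/mol; +16.0 kcal/mol to +19.8 kcal/mol holds four in five; without a class to go by, the rule by the count of molecules gives the estimate: the electronic reaction energy plus 18.1 kcal/mol, with a margin of 2.1 kcal/mol. That margin comes from the classes counted, most of them cycloadditions, and does not hold for every class: many steps that join two molecules add only about 15 kcal/mol. The 71 steps counted for this class have their median correction at +15.3 kcal/mol, and four in five of the corrections lie between +14.6 kcal/mol and +16.4 kcal/mol; this step's own correction lies inside that range. To estimate the reaction energy in free energy of a further step of this class, add 15.3 kcal/mol to its electronic reaction energy and allow a margin of 1.1 kcal/mol, and at least four in five of the counted corrections lie that near the median; neither margin says how accurate a reaction energy is at this level: each measures the spread of the correction. This step by the count of molecules: -2.6 kcal/mol, against -5.5 kcal/mol from the calculation, a gap of 2.9 kcal/mol, outside the count's margin of 2.1 kcal/mol. The class's rule yields -20.7 kcal/mol plus 15.3 kcal/mol, that is -5.4 kcal/mol, and leaves 0.1 kcal/mol to the computed -5.5 kcal/mol: inside the class's margin of 1.1 kcal/mol; on this step the class's rule is the closer of the two.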